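Which bonds have to be made in `C/[CH:5]=[CH:6]/[CH:4]=[CH2:9].N#C[C:2](C#N)=[CH2:1]>>C[C@H:5]1[CH:6]=[CH:4][CH2:9][CH2:1][C:2]1(C#N)C#N`? Two new bonds form, C9-C1 and C5-C2, and these close a six-membered ring in the product. What has to give way for them? C1-C2 drops to a single bond, C9-C4 drops to a single bond and C6-C5 drops to a single bond, while C4-C6 rises to a double bond. C5 carries the methyl group, and C2 carries both cyano groups. The step drawn here, read from left to right, is a Diels-Alder reaction.

What has to be known before any number is trusted? The level at which the structures were found. The saddle point and the minima on both sides were optimised at B3LYP-D3(BJ)/def2-SVP, and every further level here is a single point on those structures. At the saddle point the reacting atoms form a ring of six atoms. Two questions stay open: how high is the barrier, and how far does that number differ from level to level?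

What follows is electronic energy at B3LYP-D3(BJ)/def2-SVP in the gas phase, with each barrier counted from the separated molecules, wherever nothing else is named. The climb to the saddle point comes out as a 3.4 kcal/mol barrier above the separated molecules, in electronic energy at B3LYP-D3(BJ)/def2-SVP in the gas phase. The product side comes with a -43.5 kcal/mol reaction energy between the separate, relaxed molecules of the two sides, in electronic energy at B3LYP-D3(BJ)/def2-SVP in the gas phase.

Is that height tied to the level? The next level carries a 13.6 kcal/mol barrier above the separated molecules, in electronic energy at B3LYP/def2-SVP//B3LYP-D3(BJ)/def2-SVP in the gas phase. Beside it stands a -33.3 kcal/mol reaction energy between the separate, relaxed molecules of the two sides, in electronic energy at B3LYP/def2-SVP//B3LYP-D3(BJ)/def2-SVP in the gas phase. Going from B3LYP-D3(BJ)/def2-SVP to B3LYP/def2-SVP//B3LYP-D3(BJ)/def2-SVP, in electronic energy in the gas phase, raises the barrier, counted from the separated molecules, by 10.2 kcal/mol.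

What happens when the basis set is the thing that changes? Here the calculation has a 2.4 kcal/mol barrier above the separated molecules, in electronic energy at B3LYP-D3(BJ)/6-31G(d)//B3LYP-D3(BJ)/def2-SVP in the gas phase. The product side now comes with a -43.8 kcal/mol reaction energy between the separate, relaxed molecules of the two sides, in electronic energy at B3LYP-D3(BJ)/6-31G(d)//B3LYP-D3(BJ)/def2-SVP in the gas phase. Going from B3LYP-D3(BJ)/def2-SVP to B3LYP-D3(BJ)/6-31G(d)//B3LYP-D3(BJ)/def2-SVP, in electronic energy in the gas phase, moves the barrier, counted from the separated molecules, by 1.0 kcal/mol: the two values count as about the same.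

A further functional still has to be asked. Its barrier is a 7.0 kcal/mol barrier above the separated molecules, in electronic energy at ωB97X-D/def2-SVP//B3LYP-D3(BJ)/def2-SVP in the gas phase. Next to that stands a -51.9 kcal/mol reaction energy between the separate, relaxed molecules of the two sides, in electronic energy at ωB97X-D/def2-SVP//B3LYP-D3(BJ)/def2-SVP in the gas phase. Going from B3LYP-D3(BJ)/def2-SVP to ωB97X-D/def2-SVP//B3LYP-D3(BJ)/def2-SVP, in electronic energy in the gas phase, raises the barrier, counted from the separated molecules, by 3.6 kcal/mol.

The remaining functional comes with two basis sets, and each has to be checked on its own. With the one, the computed barrier is a 3.5 kcal/mol barrier above the separated molecules, in electronic energy at PBE0-D3(BJ)/def2-TZVP//B3LYP-D3(BJ)/def2-SVP in the gas phase. To it belongs a -48.6 kcal/mol reaction energy between the separate, relaxed molecules of the two sides, in electronic energy at PBE0-D3(BJ)/def2-TZVP//B3LYP-D3(BJ)/def2-SVP in the gas phase. Going from B3LYP-D3(BJ)/def2-SVP to PBE0-D3(BJ)/def2-TZVP//B3LYP-D3(BJ)/def2-SVP, in electronic energy in the gas phase, moves the barrier, counted from the separated molecules, by 0.1 kcal/mol: the two values count as about the same.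

With the other, the two sides are separated by a -53.8 kcal/mol reaction energy between the separate, relaxed molecules of the two sides, in electronic energy at PBE0-D3(BJ)/def2-SVP//B3LYP-D3(BJ)/def2-SVP in the gas phase. Going from B3LYP-D3(BJ)/def2-SVP to PBE0-D3(BJ)/def2-SVP//B3LYP-D3(BJ)/def2-SVP, in electronic energy in the gas phase, lowers the barrier, counted from the separated molecules, by 2.0 kcal/mol. Two barriers stand side by side here: a 1.4 kcal/mol barrier above the separated molecules, in electronic energy at PBE0-D3(BJ)/def2-SVP//B3LYP-D3(BJ)/def2-SVP in the gas phase, and a 5.8 kcal/mol barrier above the complex of the two partners, in electronic energy at PBE0-D3(BJ)/def2-SVP//B3LYP-D3(BJ)/def2-SVP in the gas phase. Keep basis-set superposition in mind: with a double-zeta basis, partners that sit close use each other's basis functions, so the complex and the saddle point both come out a few kcal/mol too low relative to the separated molecules.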